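Which bonds change, and between which atoms, in the step `N#Cc1cccc([C@H:1]2[CH:2]=[CH:4][CH2:3][N:9]=[N:7]2)c1>>N#Cc1cccc(/[CH:1]=[CH:2]/[CH:4]=[CH2:3])c1.[N:9]#[N:7]`, and what does its barrier say for a next step of its class? C1 bears one hydrogen and an aryl ring, a benzene ring with a cyano group meta to the point of attachment, and C1 is the stereocentre of the reactant. Its ring neighbours are N7 and the alkene carbon C2. C3 is a methylene group, with two hydrogens as its only substituents, and it stands between N9 and the alkene carbon C4. C2 and C4 each carry one hydrogen. As drawn, from left to right, this step is a retro-Diels-Alder loss of dinitrogen from a 3,6-dihydropyridazine to a diene.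

The ring of the reactant has six members, in the order C1, C2, C4, C3, N9, N7, with one double bond between two carbons and one between the two nitrogens. Two bonds of this ring break: C1-N7 and C3-N9. These are its two carbon-nitrogen bonds, and each joins a ring carbon to one nitrogen. N9-N7 rises to a triple bond, and the two nitrogen atoms depart as dinitrogen. C1-C2 rises to a double bond, C4-C3 rises to a double bond, and C2-C4 drops to a single bond. One molecule thus gives two. The new carbon product is an open chain with a diene running from C1 to C3. C1 is now an alkene carbon that keeps its hydrogen and its aryl ring, with the aryl ring and C4 trans across C1-C2, and C3 is a terminal methylene end. The aryl ring and its cyano group carry through unchanged.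

The geometries come from B3LYP-D3(BJ)/def2-SVP; the barriers, electronic energies in the gas phase, count from the reactant at its lowest located minimum. +1.2 kcal/mol: by so much this step's barrier moves from M06-2X/def2-TZVP, 8.2 kcal/mol, to ωB97M-V/def2-TZVP, 9.4 kcal/mol. The 326 steps of its class computed alike show +1.1 kcal/mol in the median for that change, eight of ten between +0.9 kcal/mol and +1.5 kcal/mol: this step lies inside that span. What to allow for on a next step of this class computed alike: 0.4 kcal/mol around the barrier at M06-2X/def2-TZVP with the class's median added, as in eight of ten or more of these steps. For this step too the sum came within the allowance: 9.3 kcal/mol, 0.1 kcal/mol from its barrier at ωB97M-V/def2-TZVP.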